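`C1CC[CH:7]=[N+:5]([O-:2])C1.C1COC([C:4]#[CH:1])O1`

Student: When people quote "the barrier" of this step, how can one saddle point carry several numbers?

Tutor: Begin with the ring of five atoms in which the bonds change, O2, N5, C7, C4 and C1, in the reaction as drawn: `C1CC[CH:7]=[N+:5]([O-:2])C1.C1COC([C:4]#[CH:1])O1>>C1CC[C@@H:7]2[N:5](C1)[O:2][CH:1]=[C:4]2C1OCCO1`. The left partner is a six-membered ring with one nitrogen in it. In that partner N5 bears a formal positive charge, O2 bears a formal negative charge, and N5 is double-bonded to C7. The right partner carries a five-membered ring with two oxygen atoms. That ring stands on C4, and C4 shares a triple bond with C1, which carries a hydrogen.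

Now read across the arrow. C7-C4 forms and O2-C1 forms, two new bonds joining the partners. C7-N5 drops to a single bond. C4-C1 is drawn as a double bond on the right.

The step drawn here, read from left to right, is a 1,3-dipolar cycloaddition of a nitrone to an alkyne.

Between those two ends lies one saddle point. How high is it, counted from where, and with which method? Each of those choices has to be named before a number means anything. For this answer, what follows is electronic energy at ωB97M-V/def2-TZVP on geometries from B3LYP-D3(BJ)/def2-SVP in the gas phase, with each barrier counted from the complex of the two partners, wherever nothing else is named. On that footing the calculation finds a barrier of 18.1 kcal/mol above the complex of the two partners, in electronic energy at ωB97M-V/def2-TZVP//B3LYP-D3(BJ)/def2-SVP in the gas phase.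

What happens when the structures stay put and a different method supplies the energies? Side by side, with the saddle point and the minima on both sides kept as optimised at B3LYP-D3(BJ)/def2-SVP, the barrier in electronic energy above the complex of the two partners in the gas phase comes to 15.0 kcal/mol at B3LYP-D3(BJ)/def2-SVP, 17.1 kcal/mol at B3LYP/6-31G(d), 19.5 kcal/mol at M06-2X/def2-TZVP and 18.1 kcal/mol at ωB97M-V/def2-TZVP. Each of these can also be read as a shift from the method that supplied the geometries. Going from B3LYP-D3(BJ)/def2-SVP to B3LYP/6-31G(d)//B3LYP-D3(BJ)/def2-SVP, in electronic energy in the gas phase, raises the barrier, counted from the complex of the two partners, by 2.1 kcal/mol. The next comparison uses a different functional and basis set: going from B3LYP-D3(BJ)/def2-SVP to M06-2X/def2-TZVP//B3LYP-D3(BJ)/def2-SVP, in electronic energy in the gas phase, raises the barrier, counted from the complex of the two partners, by 4.5 kcal/mol.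

One choice remains, the surroundings. How far does a continuum around the molecules move the barrier, and does the model of that continuum change the answer? With one solvent, going from the gas phase to a conductor-like polarizable continuum model of acetonitrile at B3LYP-D3(BJ)/def2-SVP, in electronic energy, raises the barrier, counted from the complex of the two partners, by 2.3 kcal/mol. The second model of that solvent tells us that going from the gas phase to the SMD (solvation model based on density) continuum model of acetonitrile at B3LYP-D3(BJ)/def2-SVP, in electronic energy, raises the barrier, counted from the complex of the two partners, by 1.9 kcal/mol. With the other solvent, going from the gas phase to a conductor-like polarizable continuum model of toluene at B3LYP-D3(BJ)/def2-SVP, in electronic energy, raises the barrier, counted from the complex of the two partners, by 1.2 kcal/mol. Its second model adds that going from the gas phase to the SMD (solvation model based on density) continuum model of toluene at B3LYP-D3(BJ)/def2-SVP, in electronic energy, raises the barrier, counted from the complex of the two partners, by 1.1 kcal/mol.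

So far we have looked only at the climb. Where does the step lead? The product has C7 bonded to C4 and O2 bonded to C1, with the five atoms now closed into a ring.

The step has a reaction energy of -41.4 kcal/mol between the minima at the two ends of the path, in electronic energy at B3LYP-D3(BJ)/def2-SVP in the gas phase.

It also has a reaction energy of -42.8 kcal/mol between the minima at the two ends of the path, in electronic energy at ωB97M-V/def2-TZVP//B3LYP-D3(BJ)/def2-SVP in the gas phase.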